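Where along its path does the saddle point of this step lie, and what place does that give the step within its class?

At the reactant end of the path, before any bond has started to change, the molecule is the one on the left of this reaction: `CC(=O)N(C)c1cn[c:9]([N:1]=[N+:7]=[N-:5])[n:3]c1>>CC(=O)N(C)c1cn[c:9]2[n:1][n:7][n:5][n:3]2c1`. The step drawn here, read from left to right, is an azide-tetrazole ring closure.

The reactant is a pyrimidine with two substituents. Its one six-membered ring holds two nitrogen atoms, and C9 stands between them: one of the two is N3, the other carries no label. C9 bears the azide group, a chain of three nitrogen atoms. N1 is bonded to C9 and to N7. N7 is the central atom of the chain and carries the formal positive charge. N5 is the terminal atom, bonded to N7 alone, and carries the formal negative charge. N3 bears no substituent: its two neighbours are C9 and a ring carbon with a hydrogen on it. The azide group and N3 are therefore attached at neighbouring ring positions, and the end of the chain, N5, is linked to N3 through N7, N1 and C9.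

The second substituent stands on the ring carbon across from C9, three bonds away from it either way round the ring. It is an amide nitrogen that carries a methyl group and an acetyl group, and it is bonded to none of the labelled atoms.

The one new bond is N3-N5, and it closes a ring. No bond between the labelled atoms breaks. The product, `CC(=O)N(C)c1cn[c:9]2[n:1][n:7][n:5][n:3]2c1`, has two fused rings, one five-membered and one six-membered. The atoms of the new ring are C9, N1, N7, N5 and N3, and the two rings share C9 and N3. N5 now has two neighbours, N7 and N3, and N3 has three, C9, N5 and the ring carbon. The formal charges drawn on N7 and N5 are absent from the product.

Other bonds that change include C9-N1, N1-N7 and, in its computed bond order, N7-N5. In the reactant C9-N1 is drawn as a single bond, and N1-N7 and N7-N5 as double bonds. In the product they all stand in the new ring, whose bonds are written with no fixed single or double positions. The amide group stands unchanged on both sides of the reaction.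

How far a bond has come means the share that it has made of its change in Wiberg bond order between the path's two ends; energies are electronic, at B3LYP-D3(BJ)/def2-SVP, in the gas phase, counted from the minimum at the reactant end of the path. The barrier comes to 24.7 kcal/mol, the reaction energy to +6.0 kcal/mol. The saddle point in numbers: N3-N5 1.94 Å (bond order 0.47). At the saddle point the forming bond has come 39% of its way; its class, 382 steps computed alike, has a median of 36%, with eight of ten from 23% to 39%: this step lies at the upper edge of that span, within a point of its end. These steps split at their median reaction energy, +0.9 kcal/mol: the half with the lower reaction energies has its saddle points at a median of 25%, the other half at 38%: in this class the bonds have come less far at the saddle points of the steps with the lower reaction energies; this step is of the half with the higher reaction energies. Its class beside two others computed alike, in the order of their median reaction energies; each gives that median and the median of how far the bonds have come at the saddle points: 120 steps of the kind a 1,3-dipolar cycloaddition of an azomethine imine to an alkene: -37.5 kcal/mol, 31%; 342 steps of the kind a [2+2] cycloaddition of a ketene with a carbonyl compound to a beta-lactone: -30.7 kcal/mol, 34%; this step's own class, 382 steps: +0.9 kcal/mol, 36%. In this step's class the bonds have come within 13 points of the class's median in eight of ten or more of the steps: so much to allow for on a next step of the class; less far the lower that next step's reaction energy. At the more reliable ωB97M-V/def2-TZVP the median reaction energy for this step's class would be about -5 kcal/mol in place of +0.9 kcal/mol, so over half of the steps counted for it are downhill, not uphill.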